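When people quote "the barrier" of this step, which number do they mean?

Start with the ring of atoms in which the bonds change, and read it off the reaction as drawn: `C=C[C:1]#[N+:7][O-:8].CC(C)N(C)[C:5]#[N:4]>>C=C[c:1]1[n:7][o:8][c:5](N(C)C(C)C)[n:4]1`. One molecule brings C1, N7 and O8 in a row, with a positive formal charge on N7 and a negative one on O8, and C1 carries the vinyl group. The other brings C5 and N4, joined by a triple bond, and C5 carries a nitrogen with a methyl and an isopropyl group. Five atoms make up the ring: C1, N7, O8, C5 and N4. The new bonds are C1-N4 and O8-C5, so two bonds form and the ring closes. The step drawn here, read from left to right, is a 1,3-dipolar cycloaddition of a nitrile oxide to a nitrile.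

Between these two ends lies one saddle point, and several questions open around it. How high does it stand? From which zero is that height counted? What becomes of the height when the method changes, and when the surroundings change?

We need a convention before any energy: energies are given in electronic energy at ωB97M-V/def2-TZVP//B3LYP-D3(BJ)/def2-SVP in the gas phase, unless something else is named, and a barrier is counted from the separated molecules. On that convention, the calculation arrives at a barrier in electronic energy above the separated molecules at ωB97M-V/def2-TZVP//B3LYP-D3(BJ)/def2-SVP in the gas phase that comes to 11.1 kcal/mol.

Now move the zero. The two partners also form a complex, the minimum at the reactant end of the path. The same saddle point then carries a barrier in electronic energy above the complex of the two partners at ωB97M-V/def2-TZVP//B3LYP-D3(BJ)/def2-SVP in the gas phase that comes to 18.3 kcal/mol. How far apart do the two zeros lie? Counted from the complex of the two partners the barrier in electronic energy at B3LYP-D3(BJ)/def2-SVP in the gas phase is 9.6 kcal/mol higher than counted from the separated molecules. Keep basis-set superposition in mind: with a double-zeta basis, partners that sit close use each other's basis functions, so the complex and the saddle point both come out a few kcal/mol too low relative to the separated molecules.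

Next, leave the zero where it was and keep every structure in place, changing only the method. Side by side, the barrier in electronic energy above the separated molecules in the gas phase, always with the saddle point and the minima on both sides as optimised at B3LYP-D3(BJ)/def2-SVP, comes to 6.8 kcal/mol at B3LYP-D3(BJ)/def2-SVP, 12.4 kcal/mol at M06-2X/6-311+G(d,p), 10.1 kcal/mol at PBE0-D3(BJ)/def2-TZVP, 12.7 kcal/mol at ωB97X-D/6-311+G(d,p) and 11.1 kcal/mol at ωB97M-V/def2-TZVP.

Each of these can also be read as a step away from the method that produced the geometries. For one of them, going from B3LYP-D3(BJ)/def2-SVP to M06-2X/6-311+G(d,p)//B3LYP-D3(BJ)/def2-SVP, in electronic energy in the gas phase, raises the barrier, counted from the separated molecules, by 5.6 kcal/mol. For another, going from B3LYP-D3(BJ)/def2-SVP to PBE0-D3(BJ)/def2-TZVP//B3LYP-D3(BJ)/def2-SVP, in electronic energy in the gas phase, raises the barrier, counted from the separated molecules, by 3.3 kcal/mol. For the third, going from B3LYP-D3(BJ)/def2-SVP to ωB97X-D/6-311+G(d,p)//B3LYP-D3(BJ)/def2-SVP, in electronic energy in the gas phase, raises the barrier, counted from the separated molecules, by 5.9 kcal/mol.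

The surroundings come last, with two solvents and two continuum treatments of each. With the one solvent, going from the gas phase to a conductor-like polarizable continuum model of acetonitrile at B3LYP-D3(BJ)/def2-SVP, in electronic energy, raises the barrier, counted from the separated molecules, by 5.3 kcal/mol, and going from the gas phase to the SMD (solvation model based on density) continuum model of acetonitrile at B3LYP-D3(BJ)/def2-SVP, in electronic energy, raises the barrier, counted from the separated molecules, by 5.3 kcal/mol. With the other solvent, going from the gas phase to a conductor-like polarizable continuum model of toluene at B3LYP-D3(BJ)/def2-SVP, in electronic energy, raises the barrier, counted from the separated molecules, by 2.8 kcal/mol, and going from the gas phase to the SMD (solvation model based on density) continuum model of toluene at B3LYP-D3(BJ)/def2-SVP, in electronic energy, raises the barrier, counted from the separated molecules, by 3.3 kcal/mol.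

So much for the climb. Where does the step lead? It leads to the closed ring of `C=C[c:1]1[n:7][o:8][c:5](N(C)C(C)C)[n:4]1`, with the vinyl group on C1 and the amino nitrogen on C5.

The step shows a reaction energy in electronic energy between the minima at the two ends of the path at B3LYP-D3(BJ)/def2-SVP in the gas phase that comes to -53.6 kcal/mol.

The same step shows a reaction energy in electronic energy between the minima at the two ends of the path at ωB97M-V/def2-TZVP//B3LYP-D3(BJ)/def2-SVP in the gas phase that comes to -60.2 kcal/mol.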